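The bonds to be made and broken in `COC(=O)C[C:6](=[O:7])[Si:1](C)(C)C>>COC(=O)C[C:6][O:7][Si:1](C)(C)C` both belong to Si1. Si1-O7 forms. Si1-C6 breaks. As drawn, from left to right, this step is a 1,2-shift of silicon from carbon to oxygen in an acylsilane. The reactant is a methyl ester with a methylene carbon between its ester carbonyl carbon and C6. C6 is a second carbonyl carbon, doubly bonded to O7 and singly bonded to that methylene carbon and to Si1. Si1 bears three methyl groups, and its fourth bond in the reactant is the one to C6. O7 has C6 as its one partner there, and two bonds separate it from silicon, through C6. In the product, `COC(=O)C[C:6][O:7][Si:1](C)(C)C`, O7 joins C6 and Si1. C6-O7 drops to a single bond. C6 then has two neighbours, O7 and the methylene carbon, and carries no hydrogen; drawn neutral with two single bonds, it is a carbene carbon bearing a trimethylsilyloxy group. Both structures are open chains drawn without formal charges. The level is B3LYP-D3(BJ)/def2-SVP throughout, and the kind of energy is electronic; the geometries are those optimised in the gas phase, and a solvent model enters by single-point energies on them; a barrier is counted from the reactant at its lowest located minimum. From the gas phase to a conductor-like polarizable continuum model of toluene this step's barrier goes from 39.7 kcal/mol to 39.9 kcal/mol, and the shift is +0.2 kcal/mol. Looking at all 105 counted steps of this class, the same change of medium shifts the barrier by +0.5 kcal/mol in the median, and by +0.1 kcal/mol to +0.9 kcal/mol in eight of ten; this step belongs to those counted and lies within that span. As for a further step of this class, the barrier in the conductor-like model of toluene is estimated as the one in the gas phase plus 0.5 kcal/mol; that estimate has a margin of 0.4 kcal/mol, the span's greatest distance from the median; the margin speaks of the shift alone and leaves open whether the continuum model is right; the margin of this class is larger than half of its median shift (0.4 kcal/mol against 0.5 kcal/mol): in eight of ten counted steps the barrier shifts the same way, by +0.1 kcal/mol at one end and +0.9 kcal/mol at the other. For the step at hand, 39.7 kcal/mol plus 0.5 kcal/mol gives 40.2 kcal/mol; the barrier computed in the conductor-like model of toluene is 39.9 kcal/mol; the two lie 0.3 kcal/mol apart, inside the margin; with nothing added the gap would be 0.2 kcal/mol: on this step the rule does worse than leaving the barrier as it is. On the same geometries the more reliable ωB97M-V/def2-TZVP gives this step a gas-phase barrier of 32.0 kcal/mol.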